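`O=C[C:5]([CH:3]=[CH2:6])=[CH2:9].C[C:7](c1ccccc1)=[S:8]>>C[C@:7]1(c2ccccc2)[CH2:9][C:5](C=O)=[CH:3][CH2:6][S:8]1`

`N#C[C:5]([CH:3]=[CH2:6])=[CH2:9].C[C:7](c1ccccc1)=[S:8]>>C[C@:7]1(c2ccccc2)[CH2:9][C:5](C#N)=[CH:3][CH2:6][S:8]1`

Each of the two reactions drawn here, read from left to right, is a hetero-Diels-Alder reaction of a diene with a thiocarbonyl compound.

A single group separates the two reactions: the formyl member carries a formyl group on C5, and the cyano member carries a cyano group on that same atom. The rest of the drawing is common to both. One molecule is a four-carbon diene, with double bonds at C9-C5 and C3-C6 joined through the single bond C5-C3; C9 and C6 are its two methylene ends, and C5 and C3 are its inner carbons. The other molecule is a thiocarbonyl compound, in which C7 bears a methyl group and a phenyl group and is double-bonded to the sulfur S8.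

C9-C7 forms, linking one methylene end to the thiocarbonyl carbon. C6-S8 forms, linking the other methylene end to sulfur. C7-S8 drops to a single bond, C9-C5 drops to a single bond, C3-C6 drops to a single bond, and C5-C3 rises to a double bond. Every pair of atoms bonded in the reactants stays bonded in the product.

C5 acquires no new neighbour. It stands directly next to C9, which gains the bond to C7, and the group on it is untouched by the reaction. Each product is a six-membered ring of five carbons and one sulfur, running C7, C9, C5, C3, C6, S8, with the methyl and phenyl groups on C7, drawn as a stereocentre.

For either member a barrier is the height above the separated molecules; the geometries come from B3LYP-D3(BJ)/def2-SVP for both levels; which barrier is the lower is said only for gaps over 1.0 kcal/mol; the numbers compared are electronic energies in the gas phase.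

The barriers at M06-2X/def2-TZVP are 9.6 kcal/mol for the formyl member and 12.3 kcal/mol for the cyano member; the gap is 2.7 kcal/mol, and the lower barrier is the formyl member's.

The formyl member's barrier stands at 10.3 kcal/mol and the cyano member's at 12.9 kcal/mol at ωB97M-V/def2-TZVP; between the two lies a gap of 2.6 kcal/mol, the formyl member being the lower.

The change from M06-2X/def2-TZVP to ωB97M-V/def2-TZVP moves the formyl member's barrier by +0.7 kcal/mol and the cyano member's by +0.6 kcal/mol; with its sign, as the cyano member's barrier less the formyl member's, the gap reads +2.7 kcal/mol and then +2.6 kcal/mol: a move of 0.1 kcal/mol.

Over 31 counted pairs, made of 52 reactions of this class, by size, the median move is 0.7 kcal/mol for a barrier and 0.1 kcal/mol for a gap, and eight gaps of ten move by 0.2 kcal/mol or less; the order that is called at M06-2X/def2-TZVP, in 16 pairs, stands at ωB97M-V/def2-TZVP in 14, is turned round in none and is too close to call in 2; the class's count takes in this pair too.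

For a further pair of this class, the gap at ωB97M-V/def2-TZVP is estimated as the gap at M06-2X/def2-TZVP, plus or minus 0.2 kcal/mol in eight cases of ten; a single barrier is another matter: its median move, 0.7 kcal/mol, is at least twice the gap's, 0.1 kcal/mol; what is counted is what the change of level does to a pair's gap, not the error of either level.

This pair's gap moves by 0.1 kcal/mol, within the allowance of 0.2 kcal/mol; the order of the two holds, with the formyl member the lower at M06-2X/def2-TZVP as at ωB97M-V/def2-TZVP.

How often such an estimate holds was counted on some computed cases of the class; for further cases it may hold less often.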